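Bonds to break and bonds to build up, all named by the labels in this drawing: `Clc1ccc([C@@:2]23[CH:10]=[CH:6][C@@H:1]([CH:4]=[CH:8]2)[CH2:5][CH2:9]3)cc1>>Clc1ccc(-[c:2]2[cH:10][cH:6][cH:1][cH:4][cH:8]2)cc1.[CH2:5]=[CH2:9]`. The step drawn here, read from left to right, is a retro-Diels-Alder loss of an alkene from a bicyclooctadiene to an arene.

Two bonds break, C2-C9 and C1-C5, each a single bond running from a bridgehead carbon into the saturated bridge. No bond forms between atoms that were unbonded in the reactant: every other change is a change of order between atoms already joined. C5-C9 rises to a double bond. C2-C10, C2-C8, C6-C1 and C1-C4 are drawn single in the reactant and gain double-bond character. C10-C6 and C4-C8 are the two double bonds of the reactant, and on the product side they stand as ring bonds of the arene.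

Now the reactant as a molecule. C2 and C1 are the bridgeheads, and three bridges of two carbons each link them: C10 and C6, C8 and C4, C9 and C5. That gives three six-membered rings as drawn. C2 bears the para-chlorophenyl group and no hydrogen, while C1 bears one hydrogen. C10, C6, C4 and C8 carry one hydrogen each, and C5 and C9 carry two each. The chlorine stands on the aryl ring, para to the carbon attached to C2, and none of the bonds of that aryl ring is on the list of changes.

New in the products: a benzene ring made of C2, C10, C6, C1, C4 and C8, with the para-chlorophenyl group on C2 and a hydrogen on C1, and a separate ethene molecule made of C5 and C9.

In this class one molecule passes through the saddle point; level, geometries and harmonic frequencies: B3LYP-D3(BJ)/def2-SVP, gas phase; both barriers count from the reactant at its lowest located minimum. The energy that vibrations keep at absolute zero, the zero-point energy, differs between starting point and saddle point: that difference is added. 26.4 kcal/mol in electronic energy, 23.9 kcal/mol with zero-point energy: a correction of -2.5 kcal/mol. 113 reactions of the class are counted: their median correction is -2.7 kcal/mol, and four of five run from -3.0 kcal/mol to -2.5 kcal/mol. Among these reactions a correction of -2.7 kcal/mol brought the electronic barrier to the one with zero-point energy, within a margin of 0.3 kcal/mol, in at least four cases in five. 26.4 kcal/mol less 2.7 kcal/mol leaves 23.7 kcal/mol; computed: 23.9 kcal/mol; the gap, 0.2 kcal/mol, lies inside the margin. With the geometries unchanged, a better level, ωB97M-V/def2-TZVP, gives this step an electronic barrier of 33.8 kcal/mol.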